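Here is the problem as it is set. We are given the step `C[O:3][C@@H:8](C)[N:7](N)[CH3:1]>>C[O:3][N:7](N)[CH:8](C)[CH3:1]`. Barriers are counted from the minimum at the reactant end of the path; unless something else is named they are given in electronic energy, in the gas phase, at B3LYP-D3(BJ)/def2-SVP. We are asked how high the barrier is, and which of the two forming bonds, C8-C1 or N7-O3, is further along at the transition state.

Let us read the drawing. The methyl carbon C1 sits on N7, and the methoxy oxygen O3 sits on the neighbouring C8. In the product the two groups have changed places. C1-N7 and C8-O3 break, C8-C1 and N7-O3 form, and the reacting atoms close a ring of four atoms at the transition state.

What would one guess without a computer? The forecaster pictured both groups bridging the same carbon-nitrogen bond at once. It reasoned that the methyl group has no lone pair and should be a poor bridging group, so the climb was expected to be costly. The forecaster thought that a bridging methyl would sit away from both partners, so its breaking bond should be stretched the longer of the two. It reasoned that oxygen could bridge tightly with a lone pair, so the breaking bond to oxygen should stay shorter.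

Now the energy. For this step the calculation gives a barrier of 97.8 kcal/mol in electronic energy above the minimum at the reactant end of the path at B3LYP-D3(BJ)/def2-SVP in the gas phase. Against that number, the blind forecast of 62.0 kcal/mol for the barrier in electronic energy above the minimum at the reactant end of the path at B3LYP-D3(BJ)/def2-SVP in the gas phase was 35.8 kcal/mol too low.

Next we look at the geometry of the saddle point. The optimised structure has C8-C1 at 2.02 Å and N7-O3 at 2.33 Å and C1-N7 at 2.20 Å and C8-O3 at 1.98 Å at the transition state. For the methyl side, the forecast of 2.15 Å for C1-N7 was 0.05 Å too short, which counts as a hit. The forecast of 1.95 Å for C8-O3 was 0.03 Å too short, which counts as a hit.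

What remains is the question about the two forming bonds, and for that we need a definition: by bond order is meant the Wiberg bond order in the IAO basis, by charge the IAO charge. We find that C8-C1 has covered 42% of the way to its product bond order at the transition state, whereas N7-O3 has covered 10% of the way to its product bond order. In the bond orders themselves, the bond order of N7-O3 at the transition state, 0.14, is smaller than that of C8-C1, 0.42.

The answer: a barrier of 97.8 kcal/mol in electronic energy above the minimum at the reactant end of the path at B3LYP-D3(BJ)/def2-SVP in the gas phase; C8-C1 further along than N7-O3 at the transition state.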